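`C/[CH:7]=[CH:8]/[CH:5]=[CH2:2].C[C:1]#[C:6]C#N>>C[C@@H:7]1[CH:8]=[CH:5][CH2:2][C:6](C#N)=[C:1]1C`

`c1ccc(O/[CH:7]=[CH:8]/[CH:5]=[CH2:2])cc1.C[C:1]#[C:6]C#N>>C[C:1]1=[C:6](C#N)[CH2:2][CH:5]=[CH:8][C@H:7]1Oc1ccccc1`

As drawn, from left to right, either reaction is a Diels-Alder reaction with an alkyne as the dienophile.

The single change between the two structures is the group on C7 of the diene: the methyl member has a methyl group there, and the phenoxy member has a phenoxy group, bound to C7 through its oxygen. Each diene is a chain of four carbons in the order C2, C5, C8, C7, with double bonds C2-C5 and C8-C7, and C2 is a bare methylene end. The partner is the same alkyne in both reactions. Its C1 carries a methyl group, which is present in both members and is a separate group from the one on C7. Its C6 carries the cyano group.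

In each reaction two bonds form, C2-C6 and C7-C1, and no bond breaks outright. C2-C5 drops to a single bond, C8-C7 drops to a single bond, and C5-C8 rises to a double bond. C6-C1, drawn triple in the alkyne, is a double bond in the product. The group that is changed sits directly on a reacting atom: C7 is the diene end that takes the new bond to C1. Each product is a six-membered ring with C2 as its methylene carbon. C7 is now a saturated ring carbon holding one hydrogen and the methyl or phenoxy group.

For either member a barrier is the height above the separated molecules; gaps of 1.0 kcal/mol or less are left uncalled; all barriers here come from one level, B3LYP-D3(BJ)/def2-SVP, in the gas phase; both kinds of energy rest on the geometries computed at B3LYP-D3(BJ)/def2-SVP, and the harmonic frequencies are computed there too; 298.15 K and 1 atm, ideal gas, are the conditions of the free energies; from two separated molecules a barrier in free energy also counts the free motion that is lost when the two move as one at the saddle point, which the electronic energy leaves out.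

In electronic energy one finds a barrier of 18.7 kcal/mol for the methyl member and of 15.9 kcal/mol for the phenoxy member; between the two lies a gap of 2.8 kcal/mol, the phenoxy member being the lower.

The barriers in free energy are 32.2 kcal/mol for the methyl member and 29.8 kcal/mol for the phenoxy member, a gap of 2.4 kcal/mol with the phenoxy member as the lower.

The methyl member's barrier moves by +13.5 kcal/mol from electronic energy to free energy, the phenoxy member's by +13.9 kcal/mol: the gap (the phenoxy member's barrier less the methyl member's) goes from -2.8 kcal/mol to -2.4 kcal/mol and so moves by 0.4 kcal/mol.

Taking the counted pairs of the class together, 215 pairs of 239 reactions, barriers move by 12.5 kcal/mol in the median, gaps by 0.4 kcal/mol, each taken without its sign; in eight of ten pairs the gap moves by 0.7 kcal/mol at most; taken over the 138 pairs whose gap is called in electronic energy: the same order in free energy in 126, the other order in none, too close to call in 12; the class's count takes in this pair too.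

With a further pair of the class in view, take the gap in electronic energy as the estimate of the gap in free energy, usually to within 0.7 kcal/mol; the barriers themselves move at least twice as far: 12.5 kcal/mol in the median against 0.4 kcal/mol; what is counted is what the change of the kind of energy does to a pair's gap, not the error of the harmonic treatment.

This pair's own move of the gap, 0.4 kcal/mol, lies within the 0.7 kcal/mol that covers eight cases of ten; the order of the two holds, with the phenoxy member the lower in electronic energy as in free energy.

How often such an estimate holds was counted on some computed cases of the class; for further cases it may hold less often.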